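The reactant `C[C:2]1=[N:6][C:4](C)=[C:5](C)C1` is a five-membered ring. C2 carries a methyl group and is drawn with a double bond to N6. N6 is joined by a single bond to C4, which also carries a methyl group and is drawn with a double bond to C5. C5 bears the third methyl group. One ring methylene links C5 back to C2. The product `C[C:2]12C[C:5]1(C)[C:4](C)=[N:6]2` keeps all three methyl groups on their carbons. In it C2-C5 forms, so C2, C5 and the methylene make a ring of three atoms, and C2, C5, C4 and N6 make a ring of four atoms fused to it. In the drawn structures C2-N6 drops to a single bond, C4-N6 rises to a double bond, and C4-C5 drops to a single bond.

The forecaster reasoned that joining the two ends of the conjugated chain is a pericyclic closure of four electrons. Such a closure was expected to pass through one transition state with no intermediate, so the path should run in a single stage. The forecaster judged that two small fused rings and the lost conjugation would make the product very costly in energy. With so costly a product, the transition state should lie late. The forecaster thought that the barrier would be this cost with the closure's own barrier on top of it.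

An energy needs its convention: barriers are counted from the minimum at the reactant end of the path; unless something else is named they are given in electronic energy, in the gas phase, at B3LYP-D3(BJ)/def2-SVP. Bond orders need theirs as well: the charges are IAO charges and the bond orders are of Wiberg's kind, in the IAO basis. For the climb out of the ring of five atoms the calculation gives a barrier of 71.9 kcal/mol in electronic energy above the minimum at the reactant end of the path at B3LYP-D3(BJ)/def2-SVP in the gas phase. Beside it stands a barrier of 69.4 kcal/mol in electronic energy above the minimum at the reactant end of the path at ωB97M-V/def2-TZVP//B3LYP-D3(BJ)/def2-SVP in the gas phase. On the height of the climb, the blind forecast of 70.0 kcal/mol for the barrier in electronic energy above the minimum at the reactant end of the path at B3LYP-D3(BJ)/def2-SVP in the gas phase came out 1.9 kcal/mol too low, which counts as a hit.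

Where on the path does this top lie? According to the calculation, the transition state comes at 7% of the stretch of the path in which the bonds change. On the position, the blind forecast that the transition state would be late does not hold: judged by how far the bond changes have come, the transition state is early.

Beyond the top, the thing to look at is the distance between C2 and C5 across the ring, and the energy that goes with it. In the calculation, 52% into the stretch of the path in which the bonds change, the electronic energy at B3LYP-D3(BJ)/def2-SVP in the gas phase stands at 62.1 kcal/mol above the minimum at the reactant end of the path; C2-C5 is 1.65 Å long (bond order 0.76). What remains is the end of the stretch, where the ring of three atoms stands closed. There the calculation shows that 99% into that stretch the energy stands at 53.0 kcal/mol; C2-C5 is 1.55 Å long (bond order 0.87). As for the number of stages, the blind forecast that the path would run in one stage holds: the path has a single stage.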